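How far along its path does the saddle point of `[CH:1]#[CH:6].Cl[B:2](c1ccccc1)[Cl:4]>>Cl[B:2](c1ccccc1)/[CH:1]=[CH:6]\[Cl:4]` lie, and where does that stand among the steps of its class?

C1-B2 has to form, C6-Cl4 has to form, and B2-Cl4 has to break. The two partners are ethyne, `C#C`, and dichloro(phenyl)borane, `ClB(Cl)c1ccccc1`, and the product is `Cl/C=C\B(Cl)c1ccccc1`.

As drawn, from left to right, this step is a haloboration of an alkyne, boron and the halogen adding to one side over four centres.

In ethyne, C1 and C6 are joined by a triple bond, and each of these carbons carries one hydrogen. The alkyne has no substituent at all, so its two ends are alike as drawn, and the labels C1 and C6 merely say which end takes boron. In the borane, B2 has three neighbours: the ipso carbon of the phenyl group, Cl4, and a second chlorine that carries no label. The phenyl group therefore stands directly on a reacting atom, B2, and so does the unlabelled chlorine. The phenyl ring, with its six carbons, is drawn alike on both sides of the reaction. Neither partner carries a formal charge, and the product carries none either.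

Cl4 is the atom that travels: it starts on B2 and ends on C6, while boron ends on C1. C1-B2 forms at one alkyne carbon, C6-Cl4 forms at the other, and B2-Cl4 breaks. The four atoms involved are C1, C6, B2 and Cl4.

In the product, C1 carries one hydrogen and B2, and C6 carries one hydrogen and Cl4. C1-C6 is drawn there as a double bond, where ethyne has a triple bond. B2 again has three neighbours: C1, the phenyl group and the unlabelled chlorine. The phenyl group and that chlorine now stand one atom away from C1, on boron. As drawn, B2 and Cl4 stand on the same side of the double bond, cis to each other, and the two hydrogens stand on the other side.

A bond's progress is the share made of its change in Wiberg bond order from end to end of the path; the energies, electronic, in the gas phase, at B3LYP-D3(BJ)/def2-SVP, count from the complex of the two partners. The barrier comes to 23.4 kcal/mol, the reaction energy to -15.9 kcal/mol. The saddle point in numbers: C1-B2 1.72 Å (bond order 0.63), C6-Cl4 2.42 Å (bond order 0.27) and B2-Cl4 1.97 Å (bond order 0.78). At the saddle point the three forming and breaking bonds have come 41% of their way on the mean; its class, 35 steps computed alike, has a median of 41%, with eight of ten from 36% to 46%: this step lies inside that span. These steps split at their median reaction energy, -12.2 kcal/mol: the more downhill half has its saddle points at a median of 40%, the other half at 43%: in this class the bonds have come less far at the saddle points of the more downhill steps; this step is of the more downhill half. Beside two other classes computed alike, from the most downhill on, each with its median reaction energy and the median of how far the bonds have come at its saddle points: a 1,5-electrocyclisation of a C-vinyl nitrile ylide, 73 steps: -42.9 kcal/mol, 25%; this step's class, 35 steps: -12.2 kcal/mol, 41%; a loss of carbon dioxide from a 4-alkylidene beta-lactone to an allene, 60 steps: -3.3 kcal/mol, 61%. Eight of ten or more of the steps of this step's class keep within 5 points of its median; allow for as much on a next step of the class; less far the more downhill that next step is.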